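The bonds to be made and broken in `[BH3-:2][NH3+:9].Fc1cccc([CH:5]=[O:1])c1>>[BH2:2][NH2:9].Fc1cccc([CH2:5][OH:1])c1` are four: H9-O1 and H2-C5 form, while H9-N9 and B2-H2 break. Both hydrogens that change places start on the boron-nitrogen molecule, H9 on N9 and H2 on B2. Both end on the aldehyde group of the other molecule, the former H9 on O1 and the former H2 on C5.

As drawn, the boron-nitrogen molecule carries a formal negative charge on B2 and a formal positive charge on N9, with three hydrogens on each of these atoms. The other molecule bears a six-membered carbon ring with a fluorine atom on it, and the aldehyde group stands meta to that fluorine. C5 is joined to the ring, to one hydrogen and, through a double bond, to O1. C5-O1 drops to a single bond, and O1 ends as the oxygen of a hydroxyl group, with the former H9 on it. C5 ends with two hydrogens, the former H2 among them, and stays joined to the ring. No bond of the ring and no bond to fluorine stands among those that change.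

On the other side of the reaction, B2 gives up H2 and N9 gives up H9, which leaves two hydrogens on each of them. The formal charges on B2 and N9 are gone in the product as drawn, and the two atoms stay joined. Two reactants thus become two products, and every change sits at the four heavy atoms B2, N9, C5 and O1 and the two hydrogens H9 and H2. The question now is how high the barrier of this step stands.

No structure was relaxed in a solvent: each number there rests on single points at the gas-phase geometries and is set against the gas phase; energies are electronic, at B3LYP-D3(BJ)/def2-SVP, the barrier counted from the complex of the two partners; 0.5 kcal/mol or less counts as about the same. For the transfer of H9 and H2, the calculation finds a barrier of 13.4 kcal/mol in the gas phase. Acetonitrile raises the barrier by 2.8 kcal/mol in the conductor-like model and raises it by 3.9 kcal/mol in SMD. Toluene raises the barrier by 1.6 kcal/mol in the conductor-like model and raises it by 2.0 kcal/mol in SMD. In the conductor-like model the barrier comes out 1.2 kcal/mol higher in acetonitrile than in toluene. The charges are IAO charges. The named atoms are, as drawn, B2 and N9 of the boron-nitrogen molecule, H9 and H2 on them, and C5 and O1 of the aldehyde group; at these atoms H9-N9 and B2-H2 break, H9-O1 and H2-C5 form, and C5-O1 drops to a single bond. The named atoms bear about as much charge, whatever its sign, at the transition state as at the reactant end of the path. In every 100 steps computed alike whose named atoms bear about as much charge, signs aside, at the transition state, acetonitrile in the conductor-like model lowers the barrier in 51, raises it in 16 and leaves it about the same in 33: this step belongs to the 16 with the higher barrier; in SMD acetonitrile raises this step's barrier.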